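Let us begin at the reactant end of the path, before any bond has started to change, with the reaction as drawn: `C[C:2](=[O:4])[C:6](c1ccccn1)=[C:1]=[O:7].CO[C:9]#[CH:3]>>CO[c:9]1[c:1](=[O:7])[c:6](-c2ccccn2)[c:2](C)[o:4][cH:3]1`. The step drawn here, read from left to right, is a [4+2] cycloaddition of an alpha-oxoketene with an alkyne to a 4H-pyran-4-one.

What are you looking at on the left? The alpha-oxoketene is `C[C:2](=[O:4])[C:6](c1ccccn1)=[C:1]=[O:7]`. Start at C6, which carries three groups. C1 is joined to C6 by a double bond and to O7 by another, and that is the ketene unit. C2 is the carbon of an acetyl group: it holds a double bond to O4 and carries a methyl group. The third group on C6 is a pyridine ring, attached through the ring carbon next to the ring nitrogen.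

And the partner? The alkyne is `CO[C:9]#[CH:3]`, a terminal one. C9 and C3 share the triple bond. C9 carries a methoxy group, attached through its oxygen, and C3 carries a hydrogen atom.

Which atoms have to meet? Read the labels across to the product, `CO[c:9]1[c:1](=[O:7])[c:6](-c2ccccn2)[c:2](C)[o:4][cH:3]1`. O4 of the acetyl group gets a new bond to C3, the hydrogen-bearing end of the alkyne: O4-C3 forms. C1 of the ketene unit gets a new bond to C9, the methoxy-bearing end: C1-C9 forms. Two bonds form, then, and neither partner loses an atom.

What happens to the bonds already there? O4-C2 drops to a single bond. C2-C6 rises to a double bond. C6-C1 drops to a single bond. C3-C9, a triple bond on the left, is a double bond on the right.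

The product has a new ring of six members. Walk round it: O4, C2, C6, C1, C9, C3, and back to O4. What stands on these ring atoms? C2 keeps its methyl group, C6 its pyridine ring, C9 its methoxy group and C3 its hydrogen atom. C1 keeps O7 as the oxygen of the ring carbonyl group. The carbonyl carbon thus has the methoxy-bearing carbon on one side and the pyridine-bearing carbon on the other, and the methyl group and the hydrogen atom stand on the two ring carbons bonded to O4.

At B3LYP-D3(BJ)/def2-SVP in the gas phase: electronic energies, counted from the complex of the two partners; a bond's progress is the share made of its change in Wiberg bond order between the path's two ends. This step's barrier is 24.1 kcal/mol and its reaction energy -62.4 kcal/mol. The saddle point in numbers: O4-C3 2.21 Å (bond order 0.19) and C1-C9 2.00 Å (bond order 0.36). There the two forming bonds have come 26% of their way on the mean; in its class, 102 steps computed alike, the median is 24% and eight of ten lie between 15% and 27%: this step lies at the upper edge of that span, within a point of its end. Of these steps the half with a reaction energy of -58.8 kcal/mol or under has its saddle points at a median of 21%, the other half at 26%: in this class the bonds have come less far at the saddle points of the more downhill steps; this step is of the more downhill half. From class to class: of the 116 classes computed alike, the third whose median reaction energies are the most downhill (-107.7 kcal/mol to -31.9 kcal/mol) has its classes' saddle points at a median of 27%, the middle third 40%, the third at the uphill end (-6.0 kcal/mol to +37.8 kcal/mol) 51%; this step's class, at -58.8 kcal/mol, is of the first third; for related steps textbooks know this direction, the more downhill the earlier the saddle point, as the Hammond postulate. Of every 100 steps of this step's class 0 have the bond in O4-C3's place further along at the saddle point, 81 the one in C1-C9's place, and in 19 the two are level or no call can be made; in this step C1-C9 is the further along. In this step's class the bonds have come within 9 points of the class's median in eight of ten or more of the steps: so much to allow for on a next step of the class; less far the more downhill that next step is.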